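`C1CC([C@@H:1]2[O:5][O:9][O:6][CH2:4]2)C1`

Look at the two ring carbons: C1 carries a cyclobutyl group and one hydrogen, and C4 carries two hydrogens. Here is the reaction with its labels: `C1CC([C@@H:1]2[O:5][O:9][O:6][CH2:4]2)C1>>[O+:6]([O-:9])=[CH2:4].C1CC([CH:1]=[O:5])C1`. As drawn, from left to right, this step is a cycloreversion of a primary ozonide to a carbonyl oxide and a carbonyl compound. What is the molecule on the left? It is a five-membered ring of C1, O5, O9, O6 and C4, with a chain of three oxygens linking the two carbons, which are also bonded to each other. What stands on the right? You have two separate molecules. One is the carbonyl oxide, with a formal positive charge on O6 and a formal negative charge on O9. The other is cyclobutanecarbaldehyde. Which bonds are gone? C4-C1 breaks, and O9-O5 breaks. Which bonds are new? No two atoms that are unbonded on the left are bonded on the right; C4-O6 rises to a double bond, and O5-C1 rises to a double bond. C1 is a drawn stereocentre on the left and a carbonyl carbon on the right. Electronic energies in the gas phase are used throughout; the geometries come from B3LYP-D3(BJ)/def2-SVP and stay the same at both levels; each reaction energy is taken between the separate, relaxed molecules of the two sides. This step's reaction energy reads 6.4 kcal/mol at B3LYP-D3(BJ)/def2-SVP and 9.9 kcal/mol at ωB97M-V/def2-TZVP: a shift of +3.5 kcal/mol. Over 31 counted steps of this class, the median shift is +3.5 kcal/mol and eight of ten fall between +2.5 kcal/mol and +4.1 kcal/mol; this step is among those counted and lies inside that span. For a further step of this class, add 3.5 kcal/mol to the value at B3LYP-D3(BJ)/def2-SVP, and the result estimates that step's reaction energy at ωB97M-V/def2-TZVP, with a margin of 1.0 kcal/mol, that span's farthest reach from its median; it is the shift's spread that the margin measures: how near either level comes to the true value is another matter. On this step 6.4 kcal/mol plus 3.5 kcal/mol gives 9.9 kcal/mol, which is the value computed at ωB97M-V/def2-TZVP to the tenth.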